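`C[C:3]1=[CH:4][CH:7]=[C:1](c2ccccc2)[CH2:10][S:9](=O)(=O)[CH2:6]1>>C[C:3](/[CH:4]=[CH:7]\[C:1](c1ccccc1)=[CH2:10])=[CH2:6].O=[S:9]=O`

`C[C:3]1=[CH:4][CH:7]=[C:1](c2cc(F)cc(F)c2)[CH2:10][S:9](=O)(=O)[CH2:6]1>>C[C:3](/[CH:4]=[CH:7]\[C:1](c1cc(F)cc(F)c1)=[CH2:10])=[CH2:6].O=[S:9]=O`

The two reactions shown share their class: either one, taken from left to right as drawn, is a cheletropic loss of sulfur dioxide from a 2,7-dihydrothiepine 1,1-dioxide to a hexa-1,3,5-triene whose middle double bond is cis along the chain.

Single change between the two structures: the group on C1 is phenyl in the phenyl member and 3,5-difluorophenyl in the 3,5-difluorophenyl member, where two ring hydrogens are replaced by fluorine. The bond changes are identical in the drawings, so I note them once for both members.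

Left-hand side of each reaction: one molecule, a seven-membered ring holding one sulfur atom, with two oxygens on that sulfur. Right-hand side: two molecules, the open-chain triene and sulfur dioxide. C10-S9 breaks and C6-S9 breaks, so S9 has no carbon partner on the right, and C10 and C6 are the two ends of the chain. Among the carbons, C10-C1 rises to a double bond, C7-C4 rises to a double bond and C3-C6 rises to a double bond. C1-C7 drops to a single bond and C4-C3 drops to a single bond.

The changed group sits directly on C1 on both sides, and C1 is itself an atom whose bonds change. On the left, C1 is next to C10, the carbon bonded to S9. On the right, C1 is doubly bonded to the chain end C10 and singly bonded to C7, and the other chain end, C6, is four bonds along from C1. The two fluorines of the 3,5-difluorophenyl member stand further off on both sides: each is on a ring carbon two atoms along from the carbon attached to C1.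

The reaction energies compared come from the single level B3LYP-D3(BJ)/def2-SVP, for the gas phase; the same structures, optimised at B3LYP-D3(BJ)/def2-SVP, are used for both kinds of energy, and the harmonic frequencies come from that level; one definition serves both members: right-hand side less left-hand side, taken between the separate, relaxed molecules of the two sides; lower means more negative or less positive, and a lower member is named only where the two differ by more than 1.0 kcal/mol; in the free energies the temperature is 298.15 K and each molecule is an ideal gas at 1 atm; both reactions split one molecule into two; the entropy gained with the new free motion enters only the free energy, with a minus sign.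

Taken in electronic energy, the reaction energy is 22.9 kcal/mol in the phenyl member's case and 22.1 kcal/mol in the 3,5-difluorophenyl member's: too close to call, the difference being 0.8 kcal/mol.

For the reaction energy in free energy the calculation returns 4.6 kcal/mol for the phenyl member and 3.5 kcal/mol for the 3,5-difluorophenyl member; the difference comes to 1.1 kcal/mol, and the lower value belongs to the 3,5-difluorophenyl member.

The 3,5-difluorophenyl member's reaction energy less the phenyl member's equals the energy of an exchange on paper, in which the 3,5-difluorophenyl member's reaction runs forwards and the phenyl member's backwards.

Between electronic energy and free energy the shifts in reaction energy are -18.3 kcal/mol for the phenyl member, -18.6 kcal/mol for the 3,5-difluorophenyl member; the difference between the two changes by 0.3 kcal/mol, from -0.8 kcal/mol to -1.1 kcal/mol.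

For 128 counted pairs from 92 reactions of the class, one reaction energy shifts by 17.9 kcal/mol and a pair's difference by 0.3 kcal/mol (median sizes); in eight pairs out of ten the difference changes by 0.7 kcal/mol at most; of 82 pairs with a lower member in electronic energy, that member is still the lower in free energy in 75, the other one in none, and the call is too close in 7; the pairs counted for the class include this pair.

Looking ahead to the next pair of this class, take the difference in free energy to be its value in electronic energy: within 0.7 kcal/mol of that value eight times out of ten; of the 82 ranked pairs the ranking survives in 75; for a single reaction energy the median shift is 17.9 kcal/mol: at least twice a difference's 0.3 kcal/mol; the counts compare one setting with the other and give no verdict on the harmonic treatment.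

This pair: a change of 0.3 kcal/mol in the difference, within the 0.7 kcal/mol that covers eight pairs in ten; the call is too close in electronic energy; in free energy the lower reaction energy belongs to the 3,5-difluorophenyl member.

How often such an estimate holds was counted on some computed cases of the class; for further cases it may hold less often.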